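Faced with `N#Cc1ccc([N:3]=[N+:5]=[N-:1])cc1.C[C:7]#[C:2]C(F)(F)F>>C[c:7]1[n:3](-c2ccc(C#N)cc2)[n:5][n:1][c:2]1C(F)(F)F`, the forecaster thought at once of the azide bending toward the triple bond until the ring closes in one pass.

The step drawn here, read from left to right, is a 1,3-dipolar cycloaddition of an azide to an alkyne.

Partner A is `N#Cc1ccc([N:3]=[N+:5]=[N-:1])cc1`, which bears N1, N3 and N5, and partner B is `C[C:7]#[C:2]C(F)(F)F`, which bears C2 and C7. Reading the drawing, N1 is the terminal nitrogen, N5 the middle one, and N3 carries the benzene ring with its cyano group. On the other molecule, C7 carries the methyl group and C2 the trifluoromethyl group. N1-C2 and N3-C7 are the two bonds that form. The product as drawn has a five-membered ring of three nitrogens and two carbons.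

The forecaster reasoned that the trifluoromethyl group would pull electrons out of the triple bond and leave C2 as the electron-poor end, but it probably picked the wrong end, as this group usually makes the far carbon, here C7, the electron-poor one. On that premise, it expected C7, next to the methyl group, to be the electron-rich end, though that end is probably C2. The forecaster judged the terminal nitrogen to be the better partner for C2, and it expected N1-C2 to be the more advanced of the two bonds at the transition state. The forecaster also thought that the methyl group on C7 would keep the aryl ring on N3 at a distance, and that N3-C7 would be a little longer for that reason.

The height of the barrier came from a different line of thought. The forecaster argued that the azide must bend and the alkyne must give up its straight line before the new bonds amount to much. It judged the electronic match of the two partners to be modest, and it expected little relief from that side. The forecaster pictured a saddle point with both partners already bent out of shape and the new bonds still long. It concluded that the transition state would sit in the central region of the path.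

Now the calculation, beginning with the two molecules apart. For their frontier orbitals, the gap from the HOMO of partner B to the LUMO of partner A at B3LYP-D3(BJ)/def2-SVP, 6.1 eV, is smaller than the gap from the HOMO of partner A to the LUMO of partner B at B3LYP-D3(BJ)/def2-SVP, 7.0 eV. The saddle point between reactants and product carries a single imaginary frequency of 360i cm-1, and the path has a single stage.

How high is that saddle point? What follows is electronic energy with zero-point energy at ωB97M-V/def2-TZVP on geometries from B3LYP-D3(BJ)/def2-SVP in the gas phase, with each barrier counted from the separated molecules, wherever nothing else is named. The climb from the two molecules comes out as a barrier of 19.7 kcal/mol in electronic energy with zero-point energy above the separated molecules at ωB97M-V/def2-TZVP//B3LYP-D3(BJ)/def2-SVP in the gas phase. The blind forecast of 26.5 kcal/mol for the barrier in electronic energy with zero-point energy above the separated molecules at ωB97M-V/def2-TZVP//B3LYP-D3(BJ)/def2-SVP in the gas phase turned out 6.8 kcal/mol too high. With the ring closed, the balance of the step is a reaction energy that comes to -67.1 kcal/mol in electronic energy with zero-point energy between the separate, relaxed molecules of the two sides at ωB97M-V/def2-TZVP//B3LYP-D3(BJ)/def2-SVP in the gas phase.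

Back to the geometry of the saddle point. The optimised structure has N3-C7 at 2.29 Å at the transition state. The forecast of 2.32 Å for N3-C7 turned out 0.03 Å too long, which counts as a hit. The same structure has N1-C2 at 2.10 Å. The forecast of 2.15 Å for N1-C2 turned out 0.05 Å too long, which counts as a hit. Once the ring is closed, the two bonds stand at N3-C7 at 1.37 Å at the product end of the path and N1-C2 at 1.36 Å.

What do the atoms do in the motion across the saddle point? Of the stretching of the two forming bonds in the imaginary mode, N3-C7 makes up 34%.

How far have the bonds come by that point? By bond order is meant the Wiberg bond order in the IAO basis, by charge the IAO charge, at B3LYP-D3(BJ)/def2-SVP. The two new bonds carry a bond order of 0.24 for N3-C7 at the transition state and a bond order of 0.31 for N1-C2. The two bonds of the starting molecules that give way stand at a bond order of 2.14 for N5-N1 and a bond order of 2.45 for C7-C2. N3-C7 has covered 19% of the way to its product bond order, and N1-C2 has covered 24% of the way to its product bond order. At the transition state, N1-C2 and N3-C7 are about equally far along, with a synchronicity of 0.89 at the transition state. The two forming bonds have made 22% of their change in bond order on average at the transition state. The blind forecast that the transition state would be central does not hold: this is an early transition state.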